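`CC(=O)[N-:7]/[N+:4](C)=[N:6]/C(F)F.FC(F)[C:2]#[CH:3]`

Start with what sits on the reacting atoms. N7 carries an acetyl group and the formal negative charge, N4 carries a methyl group and the formal positive charge, and N6 carries a difluoromethyl group. On the alkyne, C2 carries a second difluoromethyl group and C3 is the terminal carbon with its hydrogen. The step as drawn: `CC(=O)[N-:7]/[N+:4](C)=[N:6]/C(F)F.FC(F)[C:2]#[CH:3]>>CC(=O)[N:7]1[N:4](C)[N:6](C(F)F)[C:2](C(F)F)=[CH:3]1`. As drawn, from left to right, this step is a 1,3-dipolar cycloaddition of an azimine to an alkyne. Two new bonds form, N6-C2 and N7-C3, and N6-N4 drops to a single bond. The reacting atoms make a ring of five atoms at the transition state. The drawn product is a ring of three nitrogens and two carbons, with a double bond between C2 and C3.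

What would one predict from this alone? The forecaster expected the acetyl group on N7 to lower the nucleophilic character of that end. It reasoned that the difluoromethyl group on N6 would also withdraw density from the dipole. The forecaster expected the group on C2 to make the alkyne electron-poor too. It concluded that neither frontier pairing should be strongly favoured. The barrier should then sit mid-range for additions of this sort. For the overall energy, the forecaster judged that the azimine would be a high-energy partner with not much stabilisation to lose. It reasoned that two strong carbon-nitrogen sigma bonds would replace two pi bonds. It expected the product ring to gain no special stabilisation and its neighbouring lone pairs to repel somewhat. The step should still be clearly exothermic.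

Now the energies. What follows is electronic energy at ωB97M-V/def2-TZVP on geometries from B3LYP-D3(BJ)/def2-SVP in the gas phase wherever nothing else is named, with each barrier counted from the separated molecules. The saddle point stands at a barrier of 11.0 kcal/mol in electronic energy above the separated molecules at ωB97M-V/def2-TZVP//B3LYP-D3(BJ)/def2-SVP in the gas phase. The blind forecast of 20.0 kcal/mol for the barrier in electronic energy above the separated molecules at ωB97M-V/def2-TZVP//B3LYP-D3(BJ)/def2-SVP in the gas phase lies 9.0 kcal/mol over the calculated value.

Next, the kind of energy, one rung at a time. Zero-point energy brings a barrier of 12.1 kcal/mol in electronic energy with zero-point energy above the separated molecules at ωB97M-V/def2-TZVP//B3LYP-D3(BJ)/def2-SVP in the gas phase. Enthalpy brings a barrier of 11.6 kcal/mol in enthalpy above the separated molecules at ωB97M-V/def2-TZVP//B3LYP-D3(BJ)/def2-SVP in the gas phase. Free energy is the next rung, with a barrier of 25.7 kcal/mol in free energy (harmonic, 1 atm) above the separated molecules at ωB97M-V/def2-TZVP//B3LYP-D3(BJ)/def2-SVP in the gas phase. Treating the low modes differently gives a barrier of 26.0 kcal/mol in free energy (low modes after Grimme, 1 atm) above the separated molecules at ωB97M-V/def2-TZVP//B3LYP-D3(BJ)/def2-SVP in the gas phase. The standard state says at which concentration of dissolved molecules a free energy is counted, the usual choice being a fixed number of moles per litre. Changing it leaves a barrier of 23.8 kcal/mol in free energy (harmonic, 1 M) above the separated molecules at ωB97M-V/def2-TZVP//B3LYP-D3(BJ)/def2-SVP in the gas phase. The low-mode version is a barrier of 24.2 kcal/mol in free energy (low modes after Grimme, 1 M) above the separated molecules at ωB97M-V/def2-TZVP//B3LYP-D3(BJ)/def2-SVP in the gas phase.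

Where else can the count begin? The saddle point then stands at a barrier of 14.4 kcal/mol in electronic energy above the complex of the two partners at ωB97M-V/def2-TZVP//B3LYP-D3(BJ)/def2-SVP in the gas phase. The matching free-energy count shows a barrier of 16.7 kcal/mol in free energy (low modes after Grimme, 1 M) above the complex of the two partners at ωB97M-V/def2-TZVP//B3LYP-D3(BJ)/def2-SVP in the gas phase.

Where does the step lead? The path has a reaction energy in electronic energy between the minima at the two ends of the path at ωB97M-V/def2-TZVP//B3LYP-D3(BJ)/def2-SVP in the gas phase that comes to -66.7 kcal/mol. The two sides have a reaction energy in electronic energy between the separate, relaxed molecules of the two sides at ωB97M-V/def2-TZVP//B3LYP-D3(BJ)/def2-SVP in the gas phase that comes to -73.8 kcal/mol. The blind forecast of -38.0 kcal/mol for the reaction energy in electronic energy between the separate, relaxed molecules of the two sides at ωB97M-V/def2-TZVP//B3LYP-D3(BJ)/def2-SVP in the gas phase lies 35.8 kcal/mol over the calculated value.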